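`N/C=C(\O)N[CH:4]=[O:8].[H][H]`

Look at the ring of four reacting atoms at the saddle point, C4, O8, Ha and Hb, and at the reaction that brings them into it: `N/C=C(\O)N[CH:4]=[O:8].[H][H]>>N/C=C(\O)N[CH2:4][OH:8]`. A class here gathers steps in which the same bonds change; in this step a carbon-hydrogen bond forms, a hydrogen-oxygen bond forms, a hydrogen-hydrogen bond breaks and a carbon-oxygen double bond becomes a single bond; its fellow members are steps that start from two molecules, from a public data set, recomputed here. In the steps of one class the same bonds change and the same ones share an atom; the members have at most 9 non-hydrogen atoms.

What do the two molecules bring to the ring? One is the hydrogen molecule, Ha joined to Hb. The other is an open chain with a formyl group at one end. C4 is the formyl carbon: it bears one hydrogen of its own, carries O8 through a double bond, and is joined to a nitrogen. That nitrogen bears a hydrogen and links the formyl group to a carbon-carbon double bond. One carbon of that double bond bears a hydroxyl group; the other bears an amino group and a hydrogen. Which bonds change, then? You can read them off the drawing: two bonds form and one breaks, while a fourth changes its order. C4-Hb forms, O8-Ha forms, Ha-Hb breaks, and C4-O8 drops to a single bond. And what is new in the product? C4 now bears two hydrogens, Hb and its own, beside the nitrogen and O8, and O8 bears Ha as a hydroxyl group.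

One level throughout, B3LYP-D3(BJ)/def2-SVP, gas phase, geometries and harmonic frequencies included; in this class two molecules meet at the saddle point; each barrier is taken from the separated molecules. The zero-point energy is the vibrational energy left at absolute zero; the saddle point's share less the starting point's is added to the electronic barrier. The electronic barrier of this step, 69.4 kcal/mol, becomes 70.2 kcal/mol with zero-point energy: the correction amounts to +0.8 kcal/mol. Four in five of 44 counted steps of the class show a correction from +1.1 kcal/mol to +3.0 kcal/mol, median +1.8 kcal/mol; this step's correction lies under that range. A margin of 1.2 kcal/mol around the electronic barrier plus 1.8 kcal/mol took in at least four in five of these steps: keep it for a further step. Tried on this step: 69.4 kcal/mol and 1.8 kcal/mol add up to 71.2 kcal/mol; the calculation gives 70.2 kcal/mol: 1.0 kcal/mol off, inside the margin; the margin is the greater distance from the median to an end of the range, so a step past the end nearer the median may still fall inside it.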